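The reaction `COC(OC)[C:8]1=[CH:5][C@@H:2]([SiH3:3])[CH:1]=[CH:6]1>>COC(OC)[C:8]1=[CH:6][C@H:1]([SiH3:3])[CH:2]=[CH:5]1` has a five-membered carbon ring on both sides. On the left the silyl group stands on C2, a ring carbon that also carries one hydrogen. C2 has two ring neighbours, C1 and C5, and each of them carries one hydrogen as well. C1 is doubly bonded to C6, and C5 is doubly bonded to C8. C8 bears the dimethoxymethyl group, which is the only other substituent on the ring. C8 lies two ring bonds from C2 and two ring bonds from C1. On the right the silyl group stands on C1, the dimethoxymethyl group is still on C8, and the double bonds lie between C2 and C5 and between C6 and C8.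

The step drawn here, read from left to right, is a [1,5]-sigmatropic shift of a silyl group around a cyclopentadiene ring.

Si3-C2 breaks and Si3-C1 forms. C2-C5 rises to a double bond, and C6-C8 rises to a double bond. C1-C6 drops to a single bond, and C8-C5 drops to a single bond.

The saddle point and the minima on both sides were optimised at B3LYP-D3(BJ)/def2-SVP, and each other level below is a single point on those structures. How high is the barrier at the level of the geometry? What do the other levels give on these structures, and how far does each stand from that first value? Where does the right-hand side lie relative to the left-hand side?

Barriers are counted from the reactant at its lowest located minimum; unless something else is named they are given in electronic energy, in the gas phase, at B3LYP-D3(BJ)/def2-SVP. For the step as drawn, the calculation gives a 13.7 kcal/mol barrier in electronic energy above the reactant at its lowest located minimum at B3LYP-D3(BJ)/def2-SVP in the gas phase. A change of basis set alone yields a 13.6 kcal/mol barrier in electronic energy above the reactant at its lowest located minimum at B3LYP-D3(BJ)/def2-TZVP//B3LYP-D3(BJ)/def2-SVP in the gas phase. Turning to a second functional, the structures carry an 11.2 kcal/mol barrier in electronic energy above the reactant at its lowest located minimum at PBE0-D3(BJ)/def2-SVP//B3LYP-D3(BJ)/def2-SVP in the gas phase. A change of basis set on that second functional gives a 10.7 kcal/mol barrier in electronic energy above the reactant at its lowest located minimum at PBE0-D3(BJ)/def2-TZVP//B3LYP-D3(BJ)/def2-SVP in the gas phase. A third functional, with a basis set of its own, brings an 11.7 kcal/mol barrier in electronic energy above the reactant at its lowest located minimum at M06-2X/6-31G(d)//B3LYP-D3(BJ)/def2-SVP in the gas phase. The fourth functional, again with its own basis set, brings a 14.0 kcal/mol barrier in electronic energy above the reactant at its lowest located minimum at ωB97X-D/6-311+G(d,p)//B3LYP-D3(BJ)/def2-SVP in the gas phase.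

The two sides are mirror images, with the same ring and the same two groups in the same relative places, so the energy gap between them can only come from the conformers computed. The step has a reaction energy in electronic energy between the separate, relaxed molecules of the two sides at B3LYP-D3(BJ)/def2-SVP in the gas phase that comes to -0.9 kcal/mol. Next comes a reaction energy in electronic energy between the separate, relaxed molecules of the two sides at B3LYP-D3(BJ)/def2-TZVP//B3LYP-D3(BJ)/def2-SVP in the gas phase that comes to -1.0 kcal/mol. The list goes on with a reaction energy in electronic energy between the separate, relaxed molecules of the two sides at PBE0-D3(BJ)/def2-SVP//B3LYP-D3(BJ)/def2-SVP in the gas phase that comes to -0.9 kcal/mol, and then a reaction energy in electronic energy between the separate, relaxed molecules of the two sides at PBE0-D3(BJ)/def2-TZVP//B3LYP-D3(BJ)/def2-SVP in the gas phase that comes to -1.0 kcal/mol. It closes with a reaction energy in electronic energy between the separate, relaxed molecules of the two sides at M06-2X/6-31G(d)//B3LYP-D3(BJ)/def2-SVP in the gas phase that comes to -0.9 kcal/mol, and then a reaction energy in electronic energy between the separate, relaxed molecules of the two sides at ωB97X-D/6-311+G(d,p)//B3LYP-D3(BJ)/def2-SVP in the gas phase that comes to -1.0 kcal/mol.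

How far does each barrier stand from the value at the level of the geometry? For the change of basis set on the first functional, set against B3LYP-D3(BJ)/def2-SVP, B3LYP-D3(BJ)/def2-TZVP//B3LYP-D3(BJ)/def2-SVP moves the barrier, counted from the reactant at its lowest located minimum, by 0.2 kcal/mol, which counts as about the same, both in electronic energy in the gas phase. With the second functional on the original basis set, set against B3LYP-D3(BJ)/def2-SVP, PBE0-D3(BJ)/def2-SVP//B3LYP-D3(BJ)/def2-SVP lowers the barrier, counted from the reactant at its lowest located minimum, by 2.5 kcal/mol, both in electronic energy in the gas phase. With its other basis set, set against B3LYP-D3(BJ)/def2-SVP, PBE0-D3(BJ)/def2-TZVP//B3LYP-D3(BJ)/def2-SVP lowers the barrier, counted from the reactant at its lowest located minimum, by 3.0 kcal/mol, both in electronic energy in the gas phase. For the third functional, set against B3LYP-D3(BJ)/def2-SVP, M06-2X/6-31G(d)//B3LYP-D3(BJ)/def2-SVP lowers the barrier, counted from the reactant at its lowest located minimum, by 2.0 kcal/mol, both in electronic energy in the gas phase. For the fourth functional, set against B3LYP-D3(BJ)/def2-SVP, ωB97X-D/6-311+G(d,p)//B3LYP-D3(BJ)/def2-SVP moves the barrier, counted from the reactant at its lowest located minimum, by 0.3 kcal/mol, which counts as about the same, both in electronic energy in the gas phase.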